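Let us begin with what the forecaster has to go on: the structures and the list of bonds that change, and no computed number of any kind. So we draw on the board what it sees, `Cl[C:3]1=[C:6](c2ccco2)[C@@H:1]2CC[C@H:2]1[C:7]2=[O:9]>>[O+:9]#[C-:7].Cl[C:3]1=[CH:2]CC[CH:1]=[C:6]1c1ccco1`. As drawn, from left to right, this step is a cheletropic loss of carbon monoxide from a cyclic ketone to a diene.

Let us read the drawing slowly. The reactant has a six-membered carbon ring spanned by a one-carbon bridge, and that bridge is a carbonyl group. C7 carries O9 and is joined to both bridgeheads, C1 and C2. C3 and C6 share the ring double bond. C3 bears the chlorine and is bonded to C2, while C6 bears the furyl group and is bonded to C1. Going across the arrow, C2-C7 and C1-C7 break, C2-C3 and C6-C1 rise to double bonds, and C3-C6 drops to a single bond. C7 leaves with O9 as carbon monoxide.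

The forecaster reasoned that a very stable triple bond to oxygen and a conjugated product diene would give the loss of the bridge strong driving forces. The forecaster concluded that the barrier should be low. The forecaster inferred that a strongly exothermic step should have an early transition state, with both breaking bonds stretched only moderately.

The two bridgeheads differ in their neighbours. C1 stands next to C6, the carbon with the furyl group. The forecaster mistakenly thought that density or radical character developing at C1 would spread into that ring; it would spread to C3 instead, since the furyl group sits on the middle carbon of the allyl unit. C2 stands next to C3, the carbon with the chlorine. The forecaster judged that the inductive withdrawal of chlorine would give less help there. C1-C7 was expected to be distinctly the longer of the two at the saddle point, with C2-C7 still only slightly stretched.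

Now we put the saddle point itself on the board and ask of it the same things, one at a time. The calculation locates it with a single imaginary frequency of 488i cm-1, and the path runs in one stage.

Let us take the two breaking bonds in turn. On the chlorine side of the ring we go from C2-C7 at 1.55 Å at the reactant end of the path to C2-C7 at 2.21 Å at the transition state. The forecast of 1.90 Å for C2-C7 is 0.31 Å shorter than the calculated value. On the furyl side we go from C1-C7 at 1.54 Å at the reactant end of the path to C1-C7 at 2.04 Å at the transition state. The forecast of 2.25 Å for C1-C7 is 0.21 Å longer than the calculated value.

Next come the heights. What follows is electronic energy at PBE0-D3(BJ)/def2-TZVP on geometries from B3LYP-D3(BJ)/def2-SVP in the gas phase wherever nothing else is named, with each barrier counted from the reactant at its lowest located minimum. For the step as a whole, the calculation gives a reaction energy in electronic energy between the separate, relaxed molecules of the two sides at PBE0-D3(BJ)/def2-TZVP//B3LYP-D3(BJ)/def2-SVP in the gas phase that comes to 21.0 kcal/mol. At this level the step is uphill, so the forecaster's guess that it would be strongly exothermic does not hold. Now for the climb to the saddle point: keeping the structures of the saddle point and of the minima on both sides as B3LYP-D3(BJ)/def2-SVP gave them, the barrier in electronic energy above the reactant at its lowest located minimum in the gas phase is 36.6 kcal/mol at B3LYP-D3(BJ)/def2-SVP, 35.4 kcal/mol at B3LYP-D3(BJ)/6-31G(d), 39.9 kcal/mol at ωB97M-V/def2-TZVP, 44.7 kcal/mol at ωB97X-D/def2-SVP and 41.3 kcal/mol at PBE0-D3(BJ)/def2-TZVP. The blind forecast of 14.0 kcal/mol for the barrier in electronic energy above the reactant at its lowest located minimum at PBE0-D3(BJ)/def2-TZVP//B3LYP-D3(BJ)/def2-SVP in the gas phase lies 27.3 kcal/mol under the calculated value.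

That leaves the bonding at the saddle point, and we need one convention for it: by bond order is meant the Wiberg bond order in the IAO basis, by charge the IAO charge, at B3LYP-D3(BJ)/def2-SVP. The two bonds to the bridge stand at a C2-C7 bond order of 0.32 at the transition state and a C1-C7 bond order of 0.43. Within the ring we read a C2-C3 bond order of 1.43, a C6-C1 bond order of 1.30 and a C3-C6 bond order of 1.29. The departing carbonyl group shows a C7-O9 bond order of 2.24. On its carbon we find 0.40 e on C7 at the reactant end of the path and then 0.18 e on C7 at the transition state.

What does the motion across the saddle point look like? C2-C7 makes up 36% of the stretching of the two breaking bonds in the imaginary mode, and C1-C7 makes up 64% of the stretching of the two breaking bonds in the imaginary mode.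

Last, how far along the path does the saddle point stand? C2-C7 has covered 64% of the way to its product bond order at the transition state, and C1-C7 has covered 53% of the way to its product bond order. On average the two breaking bonds stand at 59% of their change in bond order. The calculation also reports a synchronicity of 0.90 at the transition state. The blind forecast that the transition state would be early does not hold: the transition state is central. PBE0-D3(BJ)/def2-TZVP puts this step's reaction energy too high: on the same geometries ωB97M-V/def2-TZVP gives +10.8 kcal/mol.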